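What could the forecaster see, and what could it not? It had the two structures and the list of bonds that change; it had no energy, no length and no bond order from the calculation. The reaction as drawn runs `N/[CH:8]=[C:3](\O)[CH:6]=[CH2:5].O[CH3:1]>>N[CH:8](/[C:3](O)=[CH:6]\[CH3:5])[CH2:1]O`. In this drawing, partner A is `[CH3:1]O`, which bears C1 and H1, and partner B is `[CH2:5]=[CH:6]/[C:3](O)=[CH:8]/N`, which bears C3, C5, C6 and C8.

What can be read off the structures alone? C8 bears the amino group, C3 bears the hydroxyl group, and C5 is a methylene end. C1 joins C8, so C8-C1 forms. H1 leaves C1 for C5: C1-H1 breaks and C5-H1 forms. C8-C3 drops to a single bond, C5-C6 drops to a single bond, and C3-C6 rises to a double bond. The atoms C1, H1, C5, C6, C3 and C8 make up the ring of six atoms at the transition state.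

The forecaster reasoned, mistakenly, that nothing activated the hydrogen on C1; in fact the hydroxyl oxygen on that carbon weakens the C1-H1 bond somewhat. The forecaster judged the C1-H1 bond strong and C5 a plain methylene end. It pictured a neutral, poorly assisted transfer. The forecaster concluded that the barrier would have to pay in full for that supposed lack of help. From that barrier the forecaster inferred a transition state near the middle of the path. The forecaster expected C1-H1 to be stretched beyond its normal length at the transition state, and it expected C5-H1 to be somewhat longer still.

What has to be known now? The place of the moving hydrogen comes next. Where does it start? The calculation has C1-H1 measuring 1.11 Å at the reactant end of the path. And where has it got to at the saddle point? The optimised structure has C1-H1 measuring 1.62 Å at the transition state. The forecast of 1.40 Å for C1-H1 was 0.22 Å too short.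

The other side of the hydrogen needs the same scrutiny. At the close of the path stands C5-H1 measuring 1.11 Å at the product end of the path, and back at the saddle point stands C5-H1 measuring 1.24 Å at the transition state. The forecast of 1.45 Å for C5-H1 was 0.21 Å too long.

And the carbon-carbon bond that the drawing promises? The saddle point has C8-C1 measuring 2.58 Å, and the end of the path has C8-C1 measuring 1.54 Å at the product end of the path.

Bond orders are the second measure to ask for. The bond orders are of Wiberg's kind, in the IAO basis and the charges are IAO charges, at B3LYP-D3(BJ)/def2-SVP. What do they say at the saddle point? The calculation has a bond order of 0.64 for C5-H1 at the transition state, a bond order of 0.31 for C1-H1 and a bond order of 0.27 for C8-C1. Along the chain of partner B stand a bond order of 1.31 for C8-C3, a bond order of 1.46 for C3-C6 and a bond order of 1.23 for C5-C6.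

How far has each bond come? C5-H1 has covered 67% of the way to its product bond order, and C1-H1 has covered 68% of the way to its product bond order. C8-C1 has covered 28% of the way to its product bond order. On average the three forming and breaking bonds stand at 54% of their change in bond order. The blind forecast that the transition state would be central holds: the transition state is central. As for the sequence, along the path C8-C1 lags behind C5-H1, and along the path C1-H1 changes before C8-C1. The path has a single stage.

What motion carries the system across the saddle point? The calculation has a single imaginary frequency of 846i cm-1. C1-H1 makes up 61% of the stretching of the three forming and breaking bonds in the imaginary mode, and C5-H1 makes up 38% of the stretching of the three forming and breaking bonds in the imaginary mode. C8-C1 makes up 1% of the stretching of the three forming and breaking bonds in the imaginary mode.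

Does charge pass between the partners? Partner A has taken up 0.03 e of charge at the transition state, and partner B has given up 0.03 e of charge at the transition state. Which orbital pair lies closer? The gap from the HOMO of partner B to the LUMO of partner A at B3LYP-D3(BJ)/def2-SVP, 6.2 eV, is smaller than the gap from the HOMO of partner A to the LUMO of partner B at B3LYP-D3(BJ)/def2-SVP, 6.9 eV.

That leaves the energy, and a convention has to come with it. The level is ωB97M-V/def2-TZVP//B3LYP-D3(BJ)/def2-SVP in the gas phase and the energies are given in electronic energy, unless something else is named; a barrier is counted from the complex of the two partners. The balance of the step comes out as a reaction energy in electronic energy between the minima at the two ends of the path at ωB97M-V/def2-TZVP//B3LYP-D3(BJ)/def2-SVP in the gas phase that comes to -22.2 kcal/mol. How high is the pass? The barrier in electronic energy above the complex of the two partners in the gas phase, always with the saddle point and the minima on both sides as optimised at B3LYP-D3(BJ)/def2-SVP, comes to 47.0 kcal/mol at B3LYP-D3(BJ)/def2-SVP, 54.6 kcal/mol at M06-2X/def2-TZVP and 55.3 kcal/mol at ωB97M-V/def2-TZVP. The blind forecast of 52.0 kcal/mol for the barrier in electronic energy above the complex of the two partners at ωB97M-V/def2-TZVP//B3LYP-D3(BJ)/def2-SVP in the gas phase was 3.3 kcal/mol too low.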